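In `C[CH2:2][NH:4][CH:7](N)[CH3:6]>>C/[CH:2]=[NH+:4]/[CH-:7]N.[CH4:6]`, C6-H2 forms, C7-C6 breaks and C2-H2 breaks. What is called its class here: steps of two public data sets, computed anew, whose bonds form, break and change in order between the same elements and in the same pattern as this one's.

What is the starting molecule? `C[CH2:2][NH:4][CH:7]([CH3:6])N` is a single open-chain amine with N4 at its centre, and it carries no charge. N4 bears one hydrogen and links two carbons. On one side stands C2, a methylene carbon with H2, another hydrogen and a methyl group. On the other side stands C7, which bears one hydrogen, an amino group and the methyl carbon C6.

Which atoms take part? There are five of them: H2, C2, N4, C7 and C6. H2 leaves C2, C6 leaves C7, and these two departing atoms end up bonded to each other. At the saddle point the reacting atoms form a ring of five atoms, running from C6 through H2, C2 and N4 to C7.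

What sits at these atoms and stays in place? The methyl group on C2, the amino group on C7, the hydrogen on N4, the remaining hydrogens on C2 and C7, and the three hydrogens on C6 all stay where they are drawn.

What comes out? One molecule goes in and two come out. C6 and H2 leave as methane, `C`, which is neutral. The other product is `C/[CH:2]=[NH+:4]/[CH-:7]N`. C2-N4 rises to a double bond, N4 now bears a positive formal charge and C7 a negative one, and this product is neutral as a whole. C7-N4 is drawn as a single bond on both sides.

Geometries from B3LYP-D3(BJ)/def2-SVP; on them electronic energies in the gas phase, barriers from the minimum at the reactant end of the path. Between B3LYP/def2-SVP and B3LYP-D3(BJ)/def2-SVP this step's barrier moves by -0.3 kcal/mol: from 69.5 kcal/mol to 69.2 kcal/mol. The 79 steps of its class computed alike show -0.2 kcal/mol in the median for that change, eight of ten between -0.6 kcal/mol and +0.7 kcal/mol: this step lies inside that span. Between B3LYP/def2-SVP and B3LYP-D3(BJ)/def2-SVP the class's median move is small, -0.2 kcal/mol: on a next step of this class computed alike it is the allowance that counts: 0.9 kcal/mol around the barrier at B3LYP/def2-SVP with the median added, as in eight of ten or more of these steps. For this step too the sum came within the allowance: 69.3 kcal/mol, 0.1 kcal/mol from its barrier at B3LYP-D3(BJ)/def2-SVP; taken as it is, the barrier at B3LYP/def2-SVP misses that at B3LYP-D3(BJ)/def2-SVP by 0.3 kcal/mol; this step is one of the 79 steps counted. B3LYP-D3(BJ)/def2-SVP puts this step's barrier too low: on the same geometries ωB97M-V/def2-TZVP gives 78.6 kcal/mol.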